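`c1ccc(C[NH2+:7][BH3-:1])cc1.C[CH:9]=[O:4]`

A benzyl group sits on the nitrogen N7 of the amine borane and a methyl group on the carbonyl carbon C9 of the aldehyde in the reaction as drawn, `c1ccc(C[NH2+:7][BH3-:1])cc1.C[CH:9]=[O:4]>>c1ccc(C[NH:7][BH2:1])cc1.C[CH2:9][OH:4]`. The step drawn here, read from left to right, is a transfer of two hydrogens from an amine borane to a carbonyl group.

N7 carries four substituents: the benzyl group, B1, H7 and one further hydrogen with no label. It bears a formal positive charge, and B1 bears a formal negative charge. B1 has three hydrogens, H1 among them, and its fourth bond runs to N7. The methylene carbon of the benzyl group stands between N7 and the phenyl ring, and neither that carbon nor any ring atom has a label. In the aldehyde, C9 carries the methyl group, one unnamed hydrogen and a double bond to O4, and O4 has no other neighbour. The two hydrogens that move start on neighbouring atoms, H7 on N7 and H1 on B1, and the two atoms that receive them, O4 and C9, are neighbours as well. On the nitrogen side, H7-N7 breaks and H7-O4 forms. On the boron side, B1-H1 breaks and H1-C9 forms. Between the carbonyl atoms, C9-O4 drops to a single bond. The new bonds appear in the alcohol `C[CH2:9][OH:4]`, where O4 now bears the former H7 and C9 bears the former H1 beside its unnamed hydrogen. In `[BH2:1][NH:7]Cc1ccccc1`, B1 and N7 remain bonded to each other, B1 has two hydrogens, N7 has the benzyl group and one hydrogen, and neither atom carries a formal charge.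

On geometries from B3LYP-D3(BJ)/def2-SVP throughout: electronic energies in the gas phase, with barriers from the complex of the two partners. The two molecules first bind to a complex that lies 13.4 kcal/mol below them at B3LYP-D3(BJ)/def2-SVP; the saddle point lies above that complex and 1.5 kcal/mol below the separated molecules: hence the barriers here count from the complex. Keep basis-set superposition in mind: with a double-zeta basis, partners that sit close use each other's basis functions, so the complex and the saddle point both come out a few kcal/mol too low relative to the separated molecules. 11.9 kcal/mol at B3LYP-D3(BJ)/def2-SVP, 15.5 kcal/mol at ωB97M-V/def2-TZVP: this step's barrier moves by +3.6 kcal/mol between the two. Of its class 155 steps are computed alike: for them that move has a median of +3.4 kcal/mol, and eight of ten lie between +2.4 kcal/mol and +4.3 kcal/mol: this step lies inside that span. Add the class's median to a barrier at B3LYP-D3(BJ)/def2-SVP: in eight of ten or more of these steps the sum lay within 1.0 kcal/mol of the barrier at ωB97M-V/def2-TZVP; on a next step of the class allow for as much. For this step the sum is 15.3 kcal/mol and the barrier at ωB97M-V/def2-TZVP 15.5 kcal/mol: 0.2 kcal/mol apart, within the allowance; taken as it is, the barrier at B3LYP-D3(BJ)/def2-SVP misses that at ωB97M-V/def2-TZVP by 3.6 kcal/mol; this step is itself among the 155 steps counted.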